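One position varies in this series: a carbon in the six-membered ring of the dienophile, which carries a bromo, a chloro, a fluoro or a methylthio group. The bromo member is drawn as `Cl[C:4]([CH:7]=[CH2:8])=[CH2:1].O=C1C=C(Br)C(=O)[CH:6]=[CH:2]1>>O=C1C=C(Br)C(=O)[C@H:6]2[CH2:8][CH:7]=[C:4](Cl)[CH2:1][C@@H:2]12`. Its diene, `Cl[C:4]([CH:7]=[CH2:8])=[CH2:1]`, has a chlorine on C4, and this molecule stays the same in all four members. The chlorine of the diene is therefore separate from the group that gives each member its name. The other dienophiles are `O=C1C=C(Cl)C(=O)[CH:6]=[CH:2]1` in the chloro member, `O=C1C=C(F)C(=O)[CH:6]=[CH:2]1` in the fluoro member and `CSC1=CC(=O)[CH:2]=[CH:6]C1=O` in the methylthio member.

All four members share one bond change as drawn. C8-C6 forms and C1-C2 forms, and the reacting atoms C1, C4, C7, C8, C6 and C2 make up a ring of six atoms at the transition state. On the way to the product, C7-C4 rises to a double bond, while C8-C7, C4-C1 and C6-C2 each drops to a single bond. The product of the bromo member, `O=C1C(Br)=CC(=O)[C@@H:2]2[CH2:1][C:4](Cl)=[CH:7][CH2:8][C@H:6]12`, holds two six-membered rings that share the C6-C2 bond. One of these rings carries the chlorine of the diene, and the other keeps both carbonyl groups and the varied group.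

The varied group does not stand on a reacting atom. The carbon that bears it lies two bonds from C6 and three bonds from C2, with a carbonyl carbon between it and C6. This place is the same in all four dienophiles, and the double bond at that carbon is drawn alike on both sides of the reaction. The members divide by the atom attached to the ring: the bromo, chloro and fluoro members attach a halogen, and the methylthio member attaches a sulfur that carries a methyl group.

Two questions now stand open. How high is the barrier in each member, and which other quantity changes from one member to the next? The level is ωB97M-V/def2-TZVP//B3LYP-D3(BJ)/def2-SVP in the gas phase, the energies are given in electronic energy and a barrier is counted from the separated molecules, unless something else is named. The members are compared by their exo transition states, and the endo ones are left out. For the barriers themselves, in rising order of the barrier in electronic energy above the separated molecules at ωB97M-V/def2-TZVP//B3LYP-D3(BJ)/def2-SVP in the gas phase: the bromo member, 15.9 kcal/mol, and the chloro member, 16.0 kcal/mol, and the methylthio member, 16.0 kcal/mol, and the fluoro member, 16.1 kcal/mol, about the same. The calculation gives a range of 0.2 kcal/mol between the lowest and the highest value of the barrier in electronic energy above the separated molecules at ωB97M-V/def2-TZVP//B3LYP-D3(BJ)/def2-SVP in the gas phase in the series. Beside it stands a range of 0.2 kcal/mol between the lowest and the highest value of the barrier in electronic energy above the separated molecules at B3LYP-D3(BJ)/def2-SVP in the gas phase in the series.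

Now the reaction energies. In rising order of the reaction energy in electronic energy between the separate, relaxed molecules of the two sides at ωB97M-V/def2-TZVP//B3LYP-D3(BJ)/def2-SVP in the gas phase: the fluoro member, -46.0 kcal/mol, and the bromo member, -45.9 kcal/mol, and the chloro member, -45.9 kcal/mol, and the methylthio member, -45.9 kcal/mol, about the same.

The next quantity is the geometry at the saddle point, where each member has two forming bonds to set side by side. Among the halogen members, C8-C6 at the transition state of the bromo member, 2.31 Å, is longer than C1-C2, 2.20 Å, and C1-C2 at the transition state of the chloro member, 2.20 Å, is shorter than C8-C6, 2.32 Å. For the remaining halogen, C8-C6 at the transition state of the fluoro member, 2.33 Å, is longer than C1-C2, 2.19 Å. With sulfur on the ring, C8-C6 at the transition state of the methylthio member, 2.33 Å, is longer than C1-C2, 2.18 Å.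

Bond orders offer another measure of the same point on the path, and the bond orders are of Wiberg's kind, in the IAO basis, at B3LYP-D3(BJ)/def2-SVP. How far have the forming bonds come in each member? On average the two forming bonds stand at 34% of their change in bond order at the transition state of the bromo member, and on average the two forming bonds stand at 34% of their change in bond order at the transition state of the chloro member. Likewise, on average the two forming bonds stand at 34% of their change in bond order at the transition state of the fluoro member, and on average the two forming bonds stand at 35% of their change in bond order at the transition state of the methylthio member. As for the position on the path, the transition state is early in all four members.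

How evenly do the two new bonds change? The halogen members show a synchronicity of 0.92 at the transition state of the bromo member, a synchronicity of 0.92 at the transition state of the chloro member and a synchronicity of 0.90 at the transition state of the fluoro member. With sulfur on the ring, the calculation has a synchronicity of 0.89 at the transition state of the methylthio member.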